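The bonds at stake in `CO[C:3](=[CH2:6])[CH2:2][O:9][S@@:5](C)=O>>CO[C:3]([CH2:6][S:5](C)(=O)=[O:9])=[CH2:2]` are C6-S5, to be made, and C2-O9, to be broken. The step drawn here, read from left to right, is a [2,3] rearrangement of an allyl sulfinate to an allyl sulfone. In the reactant `[CH2:6]=[C:3]([CH2:2][O:9][S@@:5](C)=O)OC`, O9 links the sulfur S5 to the methylene carbon C2. S5 also bears a methyl group and a second oxygen, doubly bonded, and it is drawn with a defined configuration. C2 is bonded to C3, which carries a methoxy group and a double bond to the methylene end C6. At the saddle point the reacting atoms form a ring of five atoms. The product `[CH2:2]=[C:3]([CH2:6][S:5](C)(=O)=[O:9])OC` has the new C6-S5 bond, and S5 now bears C6, the methyl group and two doubly bonded oxygens, as O9-S5 rises to a double bond. C3-C2 rises to a double bond, which leaves C2 as the methylene end, and C6-C3 drops to a single bond. Barriers from the reactant at its lowest located minimum, in electronic energy, in the gas phase, on geometries optimised at B3LYP-D3(BJ)/def2-SVP. -8.0 kcal/mol: by so much this step's barrier moves from B3LYP-D3(BJ)/def2-SVP, 40.8 kcal/mol, to B3LYP-D3(BJ)/def2-TZVP, 32.8 kcal/mol. The median move among 98 steps of its class computed alike is -7.1 kcal/mol; eight of ten are found in the span from -7.8 kcal/mol to -6.1 kcal/mol: this step lies under the lower end of that span. For a next step of this class computed alike, add the class's median to its barrier at B3LYP-D3(BJ)/def2-SVP and allow 1.0 kcal/mol either way for the barrier at B3LYP-D3(BJ)/def2-TZVP: eight of ten or more of the counted steps lay inside. If nothing is added, this step's barrier at B3LYP-D3(BJ)/def2-SVP is 8.0 kcal/mol off the one at B3LYP-D3(BJ)/def2-TZVP; the median puts the sum at 33.7 kcal/mol, a distance of 0.9 kcal/mol: within the allowance; that allowance is the span's longer side from the median: a step can lie beyond the end nearer the median and within the allowance. This step belongs to the 98 steps counted.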